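Which bonds have to be made, and which have to give up order, among the labelled atoms of `C[C:8]1=[N+:1]([O-:2])CCC1.C[N:7]=[CH2:3]>>C[C@@:8]12CCC[N:1]1[O:2][CH2:3][N:7]2C`?

The step drawn here, read from left to right, is a 1,3-dipolar cycloaddition of a nitrone to an imine.

What are the two molecules? The nitrone `C[C:8]1=[N+:1]([O-:2])CCC1` is a five-membered ring of one nitrogen and four carbons. Inside that ring, C8 is double-bonded to N1. Outside it, N1 holds O2 by a single bond, and the drawing puts a formal positive charge on N1 and a formal negative charge on O2. The imine `[CH2:3]=[N:7]C` is an open chain with a double bond between N7 and C3.

Which atoms meet? C8-N7 forms as a new bond, joining the ring carbon of the nitrone to the nitrogen of the imine. O2-C3 forms as a new bond, joining the oxygen of the nitrone to the carbon of the imine. C8-N1 drops to a single bond. N7-C3 drops to a single bond. N1 and O2 stay bonded to each other, on both sides of the arrow.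

What do the reacting atoms carry? C8 bears a methyl group and is also bonded to a methylene carbon of the ring, which leaves it with no hydrogen. N1 is bonded to a ring methylene carbon at its other side. N7 bears a methyl group. C3 is a methylene end with two hydrogens. O2 has N1 as its one neighbour.

What comes out at the far end? The product `C[N:7]1[CH2:3][O:2][N:1]2CCC[C@@:8]12C` holds two five-membered rings that share one bond. The shared bond is C8-N1. The new ring runs through C8, N1, O2, C3 and N7, and the old ring keeps its three methylene carbons. C8 now has four neighbours, namely the methyl group, a ring methylene carbon, N1 and N7, and it is drawn as a stereocentre. The formal charges of the nitrone are gone from the drawing. The transition state between these two ends has the exo shape.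

Counted from the complex of the two partners, the energies are electronic, at B3LYP-D3(BJ)/def2-SVP in the gas phase; how far a bond has come is measured by the share made of its change in Wiberg bond order from end to end of the path.

This step's barrier is 22.2 kcal/mol and its reaction energy -7.9 kcal/mol.

The saddle point in numbers: C8-N7 2.11 Å (bond order 0.39) and O2-C3 1.87 Å (bond order 0.51).

The 39 steps of its class, computed alike, have a median of 44% for how far the two forming bonds have come at the saddle point, and eight of ten lie between 39% and 47%; here it is 47% on the mean: this step lies at the upper edge of that span, within a point of its end.

Up to a reaction energy of -12.6 kcal/mol, their median, these steps make up the more downhill half, with saddle points at a median of 43%; the other half at 46%: in this class the bonds have come less far at the saddle points of the more downhill steps; this step is of the less downhill half.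

From class to class: of the 116 classes computed alike, the third whose median reaction energies are the most downhill (-107.7 kcal/mol to -31.9 kcal/mol) has its classes' saddle points at a median of 27%, the middle third 40%, the third at the uphill end (-6.0 kcal/mol to +37.8 kcal/mol) 51%; this step's class, at -12.6 kcal/mol, is of the middle third; for related steps textbooks know this direction, the more downhill the earlier the saddle point, as the Hammond postulate.

On a next step of this step's class allow for 5 points to either side of the class's median: eight of ten or more of its steps lie within that; less far the more downhill that next step is.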